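`[CH:3]#[N+:7][CH2-:9].C[C:4]#[C:1]c1ccccc1F`

In the alkyne partner the triple bond joins two carbons that carry different groups: C4 bears a methyl group, and C1 bears a phenyl ring with a fluorine on the ring carbon next to the point of attachment. The other partner is a chain of three heavy atoms with formal charges on it. C3 is a terminal carbon with one hydrogen, triple-bonded to N7, which carries the positive charge; C9 is a methylene end, bonded to N7 and carrying the negative charge. Apart from N7, only hydrogen sits on C3 and on C9. The reaction as drawn is `[CH:3]#[N+:7][CH2-:9].C[C:4]#[C:1]c1ccccc1F>>C[C:4]1=[C:1](c2ccccc2F)[CH:3]=[N:7][CH2:9]1`.

As drawn, from left to right, this step is a 1,3-dipolar cycloaddition of a nitrile ylide to an alkyne.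

Two bonds form, C3-C1 and C9-C4, so a ring closes. The new bond C3-C1 places the carbon bearing the fluorophenyl ring next to C3, and the new bond C9-C4 places the carbon bearing the methyl group next to C9. The product as drawn holds a five-membered ring with one nitrogen in it. C1-C4, a triple bond in the alkyne, is drawn as a double bond in that ring, and so is C3-N7, a triple bond in the nitrile ylide. The methyl group stays on C4 and the fluorophenyl ring on C1.

For what comes next, the level here is B3LYP-D3(BJ)/def2-SVP in the gas phase and the kind of energy electronic energy, save where another is named; a barrier is measured from the complex of the two partners. For the bonds, the bond orders are of Wiberg's kind, in the IAO basis.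

Where does the transition state lie? 26% of the stretch of the path in which the bonds change lies before the transition state. Look there at C3 with C1 and at C9 with C4: 26% into the stretch of the path in which the bonds change, the electronic energy at B3LYP-D3(BJ)/def2-SVP in the gas phase stands at 14.3 kcal/mol above the complex of the two partners; C3-C1 is 2.47 Å long (bond order 0.19), C9-C4 is 2.42 Å long (0.22).

How high is the barrier from the complex of the two partners? The calculation gives a 14.3 kcal/mol barrier above the complex of the two partners, in electronic energy at B3LYP-D3(BJ)/def2-SVP in the gas phase. Beside it stands a 15.4 kcal/mol barrier above the complex of the two partners, in electronic energy at ωB97M-V/def2-TZVP//B3LYP-D3(BJ)/def2-SVP in the gas phase.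

Is the transition state early or late? Early or late is judged here by the bond orders: on average the two forming bonds have come 20% of their way at the transition state (early under 40%, late over 60%), which makes it early; the place on the way, in per cent of the stretch, is a second measure. Along the path the bonds change in one stage.

C3-C1 and C9-C4 are again the bonds to watch: 98% into the stretch of the path in which the bonds change, the electronic energy at B3LYP-D3(BJ)/def2-SVP in the gas phase stands at 65.0 kcal/mol below the complex of the two partners; C3-C1 is 1.61 Å long (bond order 0.99), C9-C4 is 1.59 Å long (0.98). The point at 98% of that stretch is not the path's end: its energy stands 19.0 kcal/mol above the minimum at the product end of the path. The calculation finds a reaction energy between the minima at the two ends of the path, in electronic energy at B3LYP-D3(BJ)/def2-SVP in the gas phase that comes to -84.0 kcal/mol.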